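I start from the drawing. The step as drawn is `COC(=O)C[C:1]#[N+:6][S-:9].c1csc([CH:7]=[CH2:8])n1>>COC(=O)C[C:1]1=[N:6][S:9][C@H:7](c2nccs2)[CH2:8]1`.

I read the left partner, `COC(=O)C[C:1]#[N+:6][S-:9]`, atom by atom. C1 carries a methylene group, and that methylene carries the methyl ester group. C1 is triply bonded to N6. N6 bears the formal plus charge. S9 is bonded to N6 and bears the formal minus charge. So the two outer atoms of this chain are C1 and S9, with N6 between them.

The right partner is `[CH2:8]=[CH:7]c1nccs1`. C7 is the vinyl carbon that holds the thiazole ring, and it is joined to the ring carbon lying between sulfur and nitrogen. C8 is the terminal methylene end, and it carries only hydrogen.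

Now I pair the ends. C1-C8 forms. S9-C7 forms. That makes two new bonds. C8-C7 drops to a single bond. C1-N6 is triple on the left and double on the right.

The product, `COC(=O)C[C:1]1=[N:6][S:9][C@H:7](c2nccs2)[CH2:8]1`, holds a new five-membered ring beside the thiazole. I walk round it: C1, N6, S9, C7, C8, and back to C1. The ester arm stays on C1, and the thiazole stays on C7.

The step drawn here, read from left to right, is a 1,3-dipolar cycloaddition of a nitrile sulfide to an alkene.

I have three things to settle. Where on the path does the transition state lie? How high is the barrier? Do the two new bonds change together or one after the other?

I fix the terms now. The level is B3LYP-D3(BJ)/def2-SVP in the gas phase and the energies are given in electronic energy, unless something else is named; a barrier is counted from the complex of the two partners. The bond orders are of Wiberg's kind, in the IAO basis.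

I take the path from the reactant end. What I watch are the two gaps that have to close, the one between C1 and C8 and the one between S9 and C7. At 3% of the stretch of the path in which the bonds change the electronic energy at B3LYP-D3(BJ)/def2-SVP in the gas phase is 4.0 kcal/mol above the complex of the two partners, with C1-C8 at 2.61 Å (bond order 0.07), S9-C7 at 3.09 Å (0.06).

Next I look for the top of the climb. The transition state comes at 26% of the stretch of the path in which the bonds change. Judged by how far the bond changes have come, the transition state is early.

How high is that top? The calculation finds a 7.2 kcal/mol barrier in electronic energy above the complex of the two partners at B3LYP-D3(BJ)/def2-SVP in the gas phase. The same climb comes out as a 10.6 kcal/mol barrier in electronic energy above the complex of the two partners at ωB97M-V/def2-TZVP//B3LYP-D3(BJ)/def2-SVP in the gas phase.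

Now I turn to the two new bonds over the whole stretch. Do they move as a pair? Along the path S9-C7 lags behind C1-C8.

Where does each one reach its midpoint? C1-C8 is half changed at 37% of the stretch of the path in which the bonds change, and S9-C7 is half changed at 53% of that stretch.

How many stages does the path hold? The path has a single stage.

I go on toward the far side of the stretch and look at the same two gaps again. At 97% of the stretch of the path in which the bonds change the electronic energy at B3LYP-D3(BJ)/def2-SVP in the gas phase is 31.2 kcal/mol below the complex of the two partners, with C1-C8 at 1.53 Å (bond order 0.98), S9-C7 at 2.12 Å (0.81). At 97% of that stretch the path is not yet at its end: the energy there lies 6.8 kcal/mol above the minimum at the product end of the path. The whole step has a reaction energy of -38.0 kcal/mol in electronic energy between the minima at the two ends of the path at B3LYP-D3(BJ)/def2-SVP in the gas phase. This step's reaction energy is better taken from ωB97M-V/def2-TZVP, which on the same geometries gives -48.2 kcal/mol.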